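The bonds to be made and broken are named by the atom labels of the reaction `COC(=O)[CH:4]=[N+:2]=[N-:9].CC(=O)[C:7]#[CH:6]>>COC(=O)[C@@H:4]1[N:2]=[N:9][C:7](C(C)=O)=[CH:6]1`. The step drawn here, read from left to right, is a 1,3-dipolar cycloaddition of a diazo compound to an alkyne. The diazo compound is methyl diazoacetate, and its reacting chain runs C4, N2, N9. C4 carries one hydrogen and the methyl ester group and is doubly bonded to N2; N2 bears a formal positive charge and is doubly bonded to N9; the terminal atom N9 bears a formal negative charge. The alkyne partner is a methyl ketone: C7 carries the acetyl group and is triply bonded to C6, and C6 carries one hydrogen. Both reactants are neutral overall, and each holds a carbonyl group outside the reacting atoms, the ester carbonyl on C4 and the ketone carbonyl on C7. Two new bonds are needed, each joining one end of the chain to one alkyne carbon. C4-C6 forms between the carbon end of the diazo compound and the hydrogen-bearing alkyne carbon. N9-C7 forms between the terminal nitrogen and the acetyl-bearing alkyne carbon. No connection between atoms is lost. C4-N2 drops to a single bond, and C6-C7 drops to a double bond. N2-N9 is drawn as a double bond on both sides of the arrow. The product is a neutral five-membered ring of C4, N2, N9, C7 and C6, with both formal charges gone. C4 is now a saturated stereocentre, drawn as one configuration, bearing its hydrogen, the ester group, N2 and C6. Electronic energies in the gas phase, barriers from the separated molecules; both levels on geometries from B3LYP-D3(BJ)/def2-SVP. 16.6 kcal/mol at B3LYP/def2-SVP, 10.5 kcal/mol at B3LYP-D3(BJ)/def2-SVP: this step's barrier moves by -6.1 kcal/mol between the two. Among the 226 steps of its class computed alike the median move is -7.9 kcal/mol; between -9.7 kcal/mol and -6.2 kcal/mol lie eight of ten: this step lies over the upper end of that span. What to allow for on a next step of this class computed alike: 1.8 kcal/mol around the barrier at B3LYP/def2-SVP with the class's median added, as in eight of ten or more of these steps. For this step too the sum came within the allowance: 8.7 kcal/mol, 1.8 kcal/mol from its barrier at B3LYP-D3(BJ)/def2-SVP.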